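In `O=C(C(F)(F)F)[C@@H:1]([CH:2]=[CH2:5])[O:3][C:9]#[N:4]` the carbon C1 is a stereocentre with four different neighbours: a hydrogen, a trifluoroacetyl group, the oxygen O3 and the vinyl carbon C2. O3 carries the cyano group, whose carbon is C9 and whose nitrogen is N4, so the reactant is an allylic cyanate with the ketone carbonyl bound directly to C1. The terminal carbon C5 of the vinyl group bears two hydrogens.

Which atoms stand at the ends of the reacting chain? Reading along the bonds from the nitrogen gives N4, C9, O3, C1, C2 and C5. The ends are therefore the cyano nitrogen N4 and the vinyl terminus C5.

What structure stands at the other end of the path? It is `O=C(C(F)(F)F)/[CH:1]=[CH:2]\[CH2:5][N:4]=[C:9]=[O:3]`. Here N4 is bound to C5, and O3 stands on C9 alone, so the cyanate has become an isocyanate attached through its nitrogen. The trifluoroacetyl group is unchanged and still sits on C1, which is now an alkene carbon and no longer a stereocentre. As drawn, the trifluoroacetyl group on C1 and the methylene C5 on C2 stand cis across the alkene.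

Which bonds are made and broken? One bond forms, N4-C5, and one breaks, O3-C1. Along the carbon chain, C1-C2 rises to a double bond and C2-C5 drops to a single bond, which places the alkene at the other end of the chain.

What shape does the transition state take? In the calculation the reacting atoms C1, C2, C5, N4, C9 and O3 form a ring of six atoms at the saddle point, and the carbonyl of the trifluoroacetyl group stands s-cis to the forming C1-C2 double bond.

No structure was relaxed in a solvent: each number there rests on single points at the gas-phase geometries and is set against the gas phase; energies are electronic, at B3LYP-D3(BJ)/def2-SVP, the barrier counted from the minimum at the reactant end of the path; 0.5 kcal/mol or less counts as about the same.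

The calculation finds for this rearrangement a barrier of 11.7 kcal/mol in the gas phase.

With the conductor-like model, acetonitrile raises the barrier by 0.8 kcal/mol; toluene raises it by 0.5 kcal/mol: the second counts as about the same as in the gas phase.

With SMD, acetonitrile raises the barrier by 0.5 kcal/mol; toluene leaves it unchanged to the tenth of a kcal/mol: both count as about the same as in the gas phase.

For each solvent the two continuum models, the conductor-like one and SMD, give barriers within 0.5 kcal/mol of each other.

By charge is meant the IAO charge.

The labelled atoms are C1, C2 and C5 of the allylic chain and O3, C9 and N4 of the cyanate group; at them N4-C5 forms, O3-C1 breaks, C9-O3 and C1-C2 rise to double bonds, C2-C5 drops to a single bond, and N4 and C9 go from a triple bond to a double bond.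

At the transition state the labelled atoms bear about as much charge, signs aside, as at the reactant end of the path.

Take 100 steps computed alike whose labelled atoms bear about as much charge, signs aside, at the transition state: acetonitrile in the conductor-like model lowers the barrier in 51 of them, leaves it about the same in 33 and raises it in 16; this step is among the 16 with the higher barrier; in SMD acetonitrile leaves this step's barrier about the same.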